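`c1csc([C:7]#[N+:1][O-:6])c1.C/[CH:2]=[CH:5]/CC#N`

Five atoms make the ring in which the bonds change: C7, N1 and O6 from one molecule, C2 and C5 from the other. Trust the drawing only as far as it goes, and look at it whole: `c1csc([C:7]#[N+:1][O-:6])c1.C/[CH:2]=[CH:5]/CC#N>>C[C@H:2]1[O:6][N:1]=[C:7](c2cccs2)[C@@H:5]1CC#N`. The step drawn here, read from left to right, is a 1,3-dipolar cycloaddition of a nitrile oxide to an alkene.

Take the left side atom by atom. In `[O-:6][N+:1]#[C:7]c1cccs1`, C7 carries the thiophene ring through the ring carbon next to sulfur and is bonded to N1, which is bonded to O6. N1 is drawn with a plus and O6 with a minus, and C7-N1 is drawn as a triple bond. In `C/[CH:2]=[CH:5]/CC#N`, C2 and C5 share the double bond; C2 carries the methyl group, and C5 carries a methylene group that holds the cyano group. The right side is `C[C@H:2]1[O:6][N:1]=[C:7](c2cccs2)[C@@H:5]1CC#N`. There O6 is bonded to C2 and C7 to C5, so a ring closes. Two bonds form, C7-C5 and O6-C2. C5-C2 is drawn single on that side, and C7-N1 is drawn double. The methyl group stays on C2, and the thiophene ring stays on C7.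

A drawing carries no distances and no energies. Open, then, are the place of the transition state, its height, and the distances across C7-C5 and O6-C2 along the way. Those have to come from the calculation. From here on, unless the sentence names something else, read every energy as electronic energy at B3LYP-D3(BJ)/def2-SVP in the gas phase and every barrier as measured from the complex of the two partners. As for the terms, by bond order is meant the Wiberg bond order in the IAO basis, by charge the IAO charge.

What numbers stand behind those two new bonds at a point that can be checked? The point at 23% of the stretch of the path in which the bonds change has an electronic energy at B3LYP-D3(BJ)/def2-SVP in the gas phase of 16.5 kcal/mol above the complex of the two partners, with 2.34 Å for C7-C5 (bond order 0.18), 2.36 Å for O6-C2 (0.15).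

Where does the transition state lie? The transition state is reached at 34% of the stretch of the path in which the bonds change. How far have the bond changes come there? Judged by how far the bond changes have come at the transition state, 28% on average (under 40% early, over 60% late), the transition state is early; the per cent of the stretch says where it lies on the way, which is another measure.

And how high is that transition state? The calculation finds a barrier of 17.6 kcal/mol above the complex of the two partners, in electronic energy at B3LYP-D3(BJ)/def2-SVP in the gas phase. Beside it stands a barrier of 20.1 kcal/mol above the complex of the two partners, in electronic energy at ωB97M-V/def2-TZVP//B3LYP-D3(BJ)/def2-SVP in the gas phase. Along the path the bonds change in one stage.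

Once over the top, what do C7-C5 and O6-C2 show? The point at 77% of the stretch of the path in which the bonds change has an electronic energy at B3LYP-D3(BJ)/def2-SVP in the gas phase of 6.6 kcal/mol below the complex of the two partners, with 1.71 Å for C7-C5 (bond order 0.85), 1.87 Å for O6-C2 (0.67). The point at 77% of that stretch is not the path's end: its energy stands 27.3 kcal/mol above the minimum at the product end of the path. The calculation gives the step a reaction energy that comes to -33.9 kcal/mol between the minima at the two ends of the path, in electronic energy at B3LYP-D3(BJ)/def2-SVP in the gas phase. B3LYP-D3(BJ)/def2-SVP puts this step's reaction energy too high: on the same geometries ωB97M-V/def2-TZVP gives -42.9 kcal/mol.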